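Methyl groups sit on three of the four reacting atoms of `C[C:6](=[C:7]=O)/[C:1](C)=[CH:8]/C>>C[C:6]1=[C:1](C)[CH:8](C)[C:7]1=O`. A class here gathers steps in which the same bonds change; in this step a carbon-carbon bond forms, a carbon-carbon single bond becomes a double bond and two carbon-carbon double bonds become single bonds; its fellow members are steps that start from one molecule, from a public data set, recomputed here. The sorting looks at the changing bonds and at which of them share an atom, at nothing beyond in the molecule; the members hold up to 10 non-hydrogen atoms.

What is the starting molecule? It is a vinylketene, built on an open chain of four carbons: C7, C6, C1 and C8. C7 is the ketene carbon, doubly bonded to oxygen and to C6, and it carries no further group. C6 bears one methyl group and is joined to C1 by a single bond. C1 bears one methyl group and is doubly bonded to C8. C8, at the end of the chain, bears one hydrogen and one methyl group.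

Which bonds change? The two ends of the chain become bonded as the new bond C8-C7 forms. C6-C7 drops to a single bond, C6-C1 rises to a double bond, and C1-C8 drops to a single bond. At the transition state the reacting atoms form a ring of four atoms.

What is new in the product? It is a cyclobutenone, a four-membered carbocycle. C7 is now a ketone carbon, and C8 now bears its hydrogen and methyl group on a saturated ring position.

Both barriers count from the minimum at the reactant end of the path, at B3LYP-D3(BJ)/def2-SVP in the gas phase, with geometries and harmonic frequencies of that level; in this class one molecule passes through the saddle point. At absolute zero the vibrations still hold energy, the zero-point energy; its change up to the saddle point corrects the electronic barrier. In electronic energy the barrier is 21.3 kcal/mol, with zero-point energy 19.9 kcal/mol: this step's correction comes to -1.4 kcal/mol. Among 344 steps of this class the correction runs from -1.8 kcal/mol to -0.8 kcal/mol in four cases of five, with -1.3 kcal/mol as its median; the step told here lies inside that range. An estimate for a further step of the class: its electronic barrier with 1.3 kcal/mol taken off, give or take 0.5 kcal/mol; at least four counted steps in five bear that out. Here: 21.3 kcal/mol less 1.3 kcal/mol leaves 20.0 kcal/mol, against 19.9 kcal/mol computed: 0.1 kcal/mol apart, inside the margin.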